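`CCC[CH2:4][S:9][S@:8](C(C)(C)C)=[O:3]`

A propyl group sits on C4 of the reactant, next to S9; a tert-butyl group and O3 sit on S8. The reaction as drawn is `CCC[CH2:4][S:9][S@:8](C(C)(C)C)=[O:3]>>CCC[CH:4]=[S:9].CC(C)(C)[S:8][OH:3]`. As drawn, from left to right, this step is a syn elimination of a thiosulfinate over five centres, giving a thiocarbonyl compound and a sulfenic acid.

What is the reactant? It is a thiosulfinate in which S9 links C4 to S8. C4 is a methylene carbon that carries H4 and one further hydrogen. O3 is drawn double-bonded to S8, and S8 has a defined configuration as drawn.

Which bonds change? H4 passes from C4 to O3: H4-C4 breaks and H4-O3 forms. S9-S8 breaks. C4-S9 rises to a double bond, and S8-O3 drops to a single bond. At the saddle point the reacting atoms form a ring of five atoms.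

What comes out? The thiocarbonyl compound holds C4 and S9, with the propyl group and the further hydrogen on C4. The sulfenic acid holds S8, O3 and H4, with the tert-butyl group on S8 and the former H4 on O3.

As its zero a barrier has the reactant at its lowest located minimum; the level is B3LYP-D3(BJ)/def2-SVP throughout, and the kind of energy is electronic; the structures are the gas-phase ones throughout, and a solvent model is laid on them in single-point calculations.

This step's barrier is 17.2 kcal/mol in the gas phase and 18.3 kcal/mol in a conductor-like polarizable continuum model of acetonitrile: a change of +1.1 kcal/mol.

Taking the 89 counted steps of the class together, the shifts centre on a median of +0.9 kcal/mol, with eight of ten inside +0.1 kcal/mol to +1.5 kcal/mol; this step belongs to those counted and lies within that span.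

With a further step of the class in view, to get the barrier in the conductor-like model of acetonitrile, add 0.9 kcal/mol to the one in the gas phase; the margin that goes with the estimate is 0.8 kcal/mol (so far does the span reach from its median); the margin tells how well the one medium's barrier can stand in for the other's, nothing on the continuum model's accuracy; more than half of the median shift is margin here (0.8 kcal/mol of 0.9 kcal/mol): the direction carries to a further step, the size much less so.

With this step's own numbers the rule reads 17.2 kcal/mol plus 0.9 kcal/mol, or 18.1 kcal/mol; the barrier computed in the conductor-like model of acetonitrile is 18.3 kcal/mol; the two lie 0.2 kcal/mol apart, inside the margin; the barrier in the gas phase, left as it is, lies 1.1 kcal/mol from the value computed in the conductor-like model of acetonitrile. A basis as small as def2-SVP describes oxidised sulfur poorly. On the same geometries the more reliable ωB97M-V/def2-TZVP gives this step a gas-phase barrier of 27.8 kcal/mol.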